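`CO[C:9]1=[CH:6]C[CH:1]=[CH:4]1.O=C[CH:7]=[CH2:3]`

Start with the ring of atoms in which the bonds change: at the saddle point the reacting atoms C6, C3, C7, C1, C4 and C9 form a ring of six. Here is the step in full, `CO[C:9]1=[CH:6]C[CH:1]=[CH:4]1.O=C[CH:7]=[CH2:3]>>CO[C:9]1=[CH:4][C@@H:1]2C[C@H:6]1[CH2:3][C@H:7]2C=O`. The diene is `CO[C:9]1=[CH:6]C[CH:1]=[CH:4]1`, a carbon ring with a methoxy group on C9. The second molecule is `O=C[CH:7]=[CH2:3]`, where C7 carries the aldehyde group and C3 is the methylene end.

What has to happen? Read it off the drawings. C6-C3 forms and C1-C7 forms, two new bonds in the same step. C9-C4 rises to a double bond. C6-C9 drops to a single bond, C4-C1 drops to a single bond, and C3-C7 drops to a single bond. The product `CO[C:9]1=[CH:4][C@@H:1]2C[C@H:6]1[CH2:3][C@H:7]2C=O` is bicyclic, with the methoxy group still on C9 and the aldehyde group still on C7. The saddle point that was located is the exo one, with the aldehyde partner s-cis.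

How high is the climb to that saddle point? Before any number you need the convention: the level is B3LYP-D3(BJ)/def2-SVP in the gas phase and the energies are given in electronic energy, unless something else is named; a barrier is counted from the separated molecules. The saddle point and the minima on both sides were optimised once, at that level, and every other level named below is a single point on those structures. For the geometry's own level the calculation finds a barrier of 5.2 kcal/mol in electronic energy above the separated molecules at B3LYP-D3(BJ)/def2-SVP in the gas phase. On the far side of the step lies a -28.4 kcal/mol reaction energy in electronic energy between the separate, relaxed molecules of the two sides at B3LYP-D3(BJ)/def2-SVP in the gas phase.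

Now the question of today: how far does the number differ once you name another level? Does a change of basis set alone matter here? And what comes of a change to the other functionals?

Keep the first functional and exchange the basis set. You then have a barrier of 4.9 kcal/mol in electronic energy above the separated molecules at B3LYP-D3(BJ)/6-31G(d)//B3LYP-D3(BJ)/def2-SVP in the gas phase. Against the starting value, going from B3LYP-D3(BJ)/def2-SVP to B3LYP-D3(BJ)/6-31G(d)//B3LYP-D3(BJ)/def2-SVP, in electronic energy in the gas phase, moves the barrier, counted from the separated molecules, by 0.4 kcal/mol, which counts as about the same. The accompanying value for the whole step is a -28.8 kcal/mol reaction energy in electronic energy between the separate, relaxed molecules of the two sides at B3LYP-D3(BJ)/6-31G(d)//B3LYP-D3(BJ)/def2-SVP in the gas phase.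

Next in the list of names come two single points that share one functional. With the first of their basis sets the result is a barrier of 11.8 kcal/mol in electronic energy above the separated molecules at ωB97X-D/6-311+G(d,p)//B3LYP-D3(BJ)/def2-SVP in the gas phase. What is the shift? Here going from B3LYP-D3(BJ)/def2-SVP to ωB97X-D/6-311+G(d,p)//B3LYP-D3(BJ)/def2-SVP, in electronic energy in the gas phase, raises the barrier, counted from the separated molecules, by 6.5 kcal/mol. With the second basis set you read a barrier of 13.3 kcal/mol in electronic energy above the separated molecules at ωB97X-D/def2-TZVP//B3LYP-D3(BJ)/def2-SVP in the gas phase. For that one, going from B3LYP-D3(BJ)/def2-SVP to ωB97X-D/def2-TZVP//B3LYP-D3(BJ)/def2-SVP, in electronic energy in the gas phase, raises the barrier, counted from the separated molecules, by 8.0 kcal/mol.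

One level remains. Its single points yield a barrier of 12.6 kcal/mol in electronic energy above the separated molecules at ωB97M-V/def2-TZVP//B3LYP-D3(BJ)/def2-SVP in the gas phase. For the step as a whole it gives a -30.3 kcal/mol reaction energy in electronic energy between the separate, relaxed molecules of the two sides at ωB97M-V/def2-TZVP//B3LYP-D3(BJ)/def2-SVP in the gas phase. And the shift against the geometry's own level? In the calculation, going from B3LYP-D3(BJ)/def2-SVP to ωB97M-V/def2-TZVP//B3LYP-D3(BJ)/def2-SVP, in electronic energy in the gas phase, raises the barrier, counted from the separated molecules, by 7.4 kcal/mol.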